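Let's start with what is on the board. In `[CH2:5]=[O:6]`, C5 carries two hydrogens and a double bond to O6. In `C[CH:9]([NH2:8])N(C)N`, C9 carries a methyl group, H9, the amino group of N8, and a second nitrogen that bears a methyl group and an amino group of its own.

Now we follow the hydrogens. H9 sits on C9 and has to reach C5, while H8 sits on N8 and has to reach O6. So C5-H9 and O6-H8 form, and C9-H9 and N8-H8 break. C9-N8 rises to a double bond, and C5-O6 drops to a single bond. We end with `[CH3:5][OH:6]` and `[H]/[N:8]=[C:9](\C)N(C)N`. At the saddle point the reacting atoms C5, H9, C9, N8, H8 and O6 form a ring of six atoms.

The saddle point and the minima on both sides were optimised at B3LYP-D3(BJ)/def2-SVP, and every other level here is a single point on those geometries. How far does each of those levels differ from the geometry's own? And how high is the barrier at each one? For what comes next, the level is B3LYP-D3(BJ)/def2-SVP in the gas phase and the energies are given in electronic energy, unless something else is named; a barrier is counted from the separated molecules.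

We begin with the level that keeps the geometry's basis set: going from B3LYP-D3(BJ)/def2-SVP to B3LYP/def2-SVP//B3LYP-D3(BJ)/def2-SVP, in electronic energy in the gas phase, raises the barrier, counted from the separated molecules, by 4.9 kcal/mol. Next we take the two levels that share another basis set. For the first of this pair, going from B3LYP-D3(BJ)/def2-SVP to M06-2X/def2-TZVP//B3LYP-D3(BJ)/def2-SVP, in electronic energy in the gas phase, raises the barrier, counted from the separated molecules, by 9.8 kcal/mol. For the second, going from B3LYP-D3(BJ)/def2-SVP to ωB97M-V/def2-TZVP//B3LYP-D3(BJ)/def2-SVP, in electronic energy in the gas phase, raises the barrier, counted from the separated molecules, by 10.6 kcal/mol.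

What are the barriers themselves? We keep the same order, starting from the geometry's own level, where the calculation finds a 13.2 kcal/mol barrier in electronic energy above the separated molecules at B3LYP-D3(BJ)/def2-SVP in the gas phase. The level with the same basis set has an 18.1 kcal/mol barrier in electronic energy above the separated molecules at B3LYP/def2-SVP//B3LYP-D3(BJ)/def2-SVP in the gas phase. The first of the pair comes to a 23.0 kcal/mol barrier in electronic energy above the separated molecules at M06-2X/def2-TZVP//B3LYP-D3(BJ)/def2-SVP in the gas phase. For the second of the pair, we write down a 23.8 kcal/mol barrier in electronic energy above the separated molecules at ωB97M-V/def2-TZVP//B3LYP-D3(BJ)/def2-SVP in the gas phase.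

That leaves the reaction energies, and we go through the levels once more. The geometry's own level has a -8.9 kcal/mol reaction energy in electronic energy between the separate, relaxed molecules of the two sides at B3LYP-D3(BJ)/def2-SVP in the gas phase. Beside it we write a -9.9 kcal/mol reaction energy in electronic energy between the separate, relaxed molecules of the two sides at B3LYP/def2-SVP//B3LYP-D3(BJ)/def2-SVP in the gas phase. The pair then contributes a -10.4 kcal/mol reaction energy in electronic energy between the separate, relaxed molecules of the two sides at M06-2X/def2-TZVP//B3LYP-D3(BJ)/def2-SVP in the gas phase. Its second member closes the column with a -9.0 kcal/mol reaction energy in electronic energy between the separate, relaxed molecules of the two sides at ωB97M-V/def2-TZVP//B3LYP-D3(BJ)/def2-SVP in the gas phase.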